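Let us start with what is drawn on the board: `CC(=O)/[CH:2]=[N+:5](/C)[O-:4].C[C:6](C)=[CH:1]C(F)F>>CC(=O)[C@H:2]1[N:5](C)[O:4][C:6](C)(C)[C@H:1]1C(F)F`. C2 carries a hydrogen and a carbonyl group with a methyl on its far side, and it is double-bonded to N5. N5 bears the formal positive charge, a methyl group and O4, which holds the formal negative charge. On the other molecule, C1 carries a hydrogen and the difluoromethyl group, while C6, its partner in the double bond, carries two methyl groups.

Two bonds form, C2-C1 and O4-C6. C2-N5 drops to a single bond, C1-C6 drops to a single bond, and a five-membered ring closes through C2, N5, O4, C6 and C1. The step drawn here, read from left to right, is a 1,3-dipolar cycloaddition of a nitrone to an alkene.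

The saddle point and the minima on both sides were optimised at B3LYP-D3(BJ)/def2-SVP in gas phase, and every other level is a single point on those geometries. At the saddle point the reacting atoms form a ring of five atoms, and the shape is exo, with the carbonyl group on C2 s-cis to the reacting C2-N5 double bond. How high is the barrier at the geometry's own level? And how far does that number differ from level to level?

Before we write any energy, the level is B3LYP-D3(BJ)/def2-SVP in the gas phase, the energies are given in electronic energy and a barrier is counted from the separated molecules, unless something else is named. We begin at the geometry's own level, with a barrier of 9.6 kcal/mol at B3LYP-D3(BJ)/def2-SVP in the gas phase, in electronic energy, above the separated molecules. Keeping that functional and swapping the basis set, we write a barrier of 10.3 kcal/mol at B3LYP-D3(BJ)/6-31G(d)//B3LYP-D3(BJ)/def2-SVP in the gas phase, in electronic energy, above the separated molecules. A second functional comes next, with a barrier of 12.1 kcal/mol at ωB97X-D/def2-SVP//B3LYP-D3(BJ)/def2-SVP in the gas phase, in electronic energy, above the separated molecules. That functional on another basis set brings a barrier of 16.9 kcal/mol at ωB97X-D/6-311+G(d,p)//B3LYP-D3(BJ)/def2-SVP in the gas phase, in electronic energy, above the separated molecules. A third functional on this basis set brings a barrier of 14.3 kcal/mol at M06-2X/6-311+G(d,p)//B3LYP-D3(BJ)/def2-SVP in the gas phase, in electronic energy, above the separated molecules.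

Now the product side of the path, in the same order of levels. We start from a -30.2 kcal/mol reaction energy at B3LYP-D3(BJ)/def2-SVP in the gas phase, in electronic energy, between the separate, relaxed molecules of the two sides. Beside it stands a -30.5 kcal/mol reaction energy at B3LYP-D3(BJ)/6-31G(d)//B3LYP-D3(BJ)/def2-SVP in the gas phase, in electronic energy, between the separate, relaxed molecules of the two sides. The second functional gives a -38.4 kcal/mol reaction energy at ωB97X-D/def2-SVP//B3LYP-D3(BJ)/def2-SVP in the gas phase, in electronic energy, between the separate, relaxed molecules of the two sides. On its other basis set we have a -31.7 kcal/mol reaction energy at ωB97X-D/6-311+G(d,p)//B3LYP-D3(BJ)/def2-SVP in the gas phase, in electronic energy, between the separate, relaxed molecules of the two sides. The third functional gives a -35.8 kcal/mol reaction energy at M06-2X/6-311+G(d,p)//B3LYP-D3(BJ)/def2-SVP in the gas phase, in electronic energy, between the separate, relaxed molecules of the two sides.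

What separates each barrier from the one at the geometry's own level? Take the swapped basis set: in electronic energy in the gas phase, the change from B3LYP-D3(BJ)/def2-SVP to B3LYP-D3(BJ)/6-31G(d)//B3LYP-D3(BJ)/def2-SVP moves the barrier, counted from the separated molecules, by 0.7 kcal/mol: the two values count as about the same. For the second functional, in electronic energy in the gas phase, the change from B3LYP-D3(BJ)/def2-SVP to ωB97X-D/def2-SVP//B3LYP-D3(BJ)/def2-SVP raises the barrier, counted from the separated molecules, by 2.5 kcal/mol. On its other basis set, in electronic energy in the gas phase, the change from B3LYP-D3(BJ)/def2-SVP to ωB97X-D/6-311+G(d,p)//B3LYP-D3(BJ)/def2-SVP raises the barrier, counted from the separated molecules, by 7.3 kcal/mol. And for the third functional, in electronic energy in the gas phase, the change from B3LYP-D3(BJ)/def2-SVP to M06-2X/6-311+G(d,p)//B3LYP-D3(BJ)/def2-SVP raises the barrier, counted from the separated molecules, by 4.7 kcal/mol.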